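`COC(OC)[C@@H:1]1[C:2](=O)[CH:6]=[C:3]1Cl`

Look at the ring before anything else, class. You have four carbons in it. C1 carries one hydrogen and the dimethoxymethyl group, with its two methoxy groups on the carbon attached to C1. C2 is the carbonyl carbon, next to C1. C3, the other neighbour of C1, carries the chlorine and is drawn doubly bonded to C6, which carries a hydrogen and is joined to C2. Here is the step as drawn: `COC(OC)[C@@H:1]1[C:2](=O)[CH:6]=[C:3]1Cl>>COC(OC)/[CH:1]=[C:3](\Cl)[CH:6]=[C:2]=O`. The step drawn here, read from left to right, is an electrocyclic ring opening of a cyclobutenone to a vinylketene.

Which bonds change? Compare the two sides and you can read them off. C2-C1 breaks. C3-C1 rises to a double bond. C2-C6 rises to a double bond. C6-C3 drops to a single bond. The drawn product has C2 between C6 and its oxygen, with a double bond on each side.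

What would you expect from these structures alone, with no number at hand? The forecaster reasoned that nothing else would form or break, so it pictured one smooth stage through one transition state. The forecaster argued that the carbonyl at C2 should assist the opening. It thought that the chlorine on C3 should lower the barrier slightly. The forecaster judged that this help should be balanced against the cost of opening a four-membered ring. The forecaster expected the opening to release energy, and it concluded that the transition state should be central.

Now to the calculation. What follows is electronic energy at B3LYP-D3(BJ)/def2-SVP in the gas phase wherever nothing else is named, with each barrier counted from the minimum at the reactant end of the path. Charges are IAO charges and bond orders are Wiberg bond orders in the IAO basis.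

Take C2-C1, the bond that breaks, and keep your eye on it along the path. At 23% of the stretch of the path in which the bonds change the electronic energy at B3LYP-D3(BJ)/def2-SVP in the gas phase is 14.9 kcal/mol above the minimum at the reactant end of the path, with C2-C1 at 1.80 Å (bond order 0.75). Where does the transition state lie? The transition state lies at 58% of the stretch of the path in which the bonds change. As for its place among the bond changes, the blind forecast that the transition state would be central holds: judged by how far the bond changes have come, the transition state is central.

Now go back to C2-C1 at that saddle point. At 58% of the stretch of the path in which the bonds change the electronic energy at B3LYP-D3(BJ)/def2-SVP in the gas phase is 23.8 kcal/mol above the minimum at the reactant end of the path, with C2-C1 at 2.14 Å (bond order 0.39). At 58% of that stretch the path is not yet at its end: the energy there lies 20.9 kcal/mol above the minimum at the product end of the path. The calculation gives a 2.9 kcal/mol reaction energy in electronic energy between the minima at the two ends of the path at B3LYP-D3(BJ)/def2-SVP in the gas phase.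

How high is the climb from the reactant end? The answer is a barrier of 23.8 kcal/mol in electronic energy above the minimum at the reactant end of the path at B3LYP-D3(BJ)/def2-SVP in the gas phase. Beside that stands a barrier of 26.2 kcal/mol in electronic energy above the minimum at the reactant end of the path at ωB97M-V/def2-TZVP//B3LYP-D3(BJ)/def2-SVP in the gas phase. The blind forecast of 27.0 kcal/mol for the barrier in electronic energy above the minimum at the reactant end of the path at B3LYP-D3(BJ)/def2-SVP in the gas phase lies 3.2 kcal/mol over the calculated value.

Now the shape of the path. The blind forecast that the path would run in one stage holds: along the path the bonds change in one stage.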